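Question: which bonds change in the step `CCC(=O)[C:1](/[CH:4]=[CH:5]\[CH:7]=[CH2:6])=[CH2:2]>>CCC(=O)[C:1]1=[CH:4][CH:5]=[CH:7][CH2:6][CH2:2]1`, what sits at its reacting atoms, and what barrier does the step have?

Answer: one bond has to be made, C6-C2, and no bond has to be broken outright, while five further bonds change their order along the carbon chain. The step drawn here, read from left to right, is a 6 pi electrocyclic ring closure.

The reactant is an open-chain ketone. On one side of its carbonyl carbon stands an ethyl group, and on the other stands C1, which belongs to a triene. The six carbon atoms of the triene run in the order C2, C1, C4, C5, C7, C6, and three double bonds are drawn along this chain: C1-C2, C4-C5 and C6-C7. The double bond C4-C5 is drawn with C1 and C7 cis. Both ends of the chain are methylene groups, C2 and C6, each bearing two hydrogens. C4, C5 and C7 each bear one hydrogen. C1 bears no hydrogen: it carries the acyl group, the one substituent on the chain.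

The two methylene ends join, and C6-C2 closes the ring. C6-C7 drops to a single bond. C4-C5 drops to a single bond. C1-C2 drops to a single bond. C5-C7 rises to a double bond. C1-C4 rises to a double bond. The carbonyl group and the ethyl group stand outside these changes.

The product is a six-membered carbon ring in which C2 and C6 are neighbouring methylene groups, and C1 carries the acyl group on a ring double bond.

The geometries come from B3LYP-D3(BJ)/def2-SVP; the barriers, electronic energies in the gas phase, count from the reactant at its lowest located minimum. At B3LYP-D3(BJ)/def2-SVP this step's barrier is 22.3 kcal/mol, at B3LYP-D3(BJ)/def2-TZVP 23.1 kcal/mol: a move by +0.8 kcal/mol. Its class, 171 steps computed alike, has a median of +0.6 kcal/mol for that change, with eight of ten from +0.1 kcal/mol to +1.0 kcal/mol: this step lies inside that span. A next step of this class computed alike: its barrier at B3LYP-D3(BJ)/def2-SVP plus the class's median, give or take 0.5 kcal/mol, is what to expect at B3LYP-D3(BJ)/def2-TZVP: it held in eight of ten or more of these steps. For this step too the sum came within the allowance: 22.9 kcal/mol, 0.2 kcal/mol from its barrier at B3LYP-D3(BJ)/def2-TZVP.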